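Student: Which number is the barrier of this step, and from where is it counted?

Tutor: Begin with the drawing: `COc1ccc([Se@:5](=[O:3])[C@H:4](C)[CH3:2])cc1>>COc1ccc([Se:5][OH:3])cc1.C[CH:4]=[CH2:2]`. On the left, Se5 carries O3, C4 and a benzene ring with a methoxy group opposite the selenium. C4 holds a methyl group, one hydrogen and C2, and C2 is a methyl carbon that bears H2. On the right, the former H2 sits on O3, and propene stands apart from the selenium compound. H2-O3 forms, H2-C2 breaks and C4-Se5 breaks, while C2-C4 rises to a double bond and O3-Se5 drops to a single bond.

The step drawn here, read from left to right, is a selenoxide syn elimination.

From the structures alone, one would expect the polarized selenium-oxygen bond to make O3 a good internal base. The forecaster reasoned that the methoxy group would push electron density onto selenium and oxygen. It reasoned that the carbon-selenium bond was weak and long, and it thought the cyclic transition state would be easy to reach. It expected the new alkene to gain little stabilization from alkyl groups. For the overall energy, the forecaster reasoned that the oxygen-hydrogen bond was strong and the carbon-selenium bond weak, and it concluded that the step should be slightly downhill.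

Now for the height itself. A barrier comes with a starting point, a method and a medium, and we can take those one at a time. Let us fix the ground first: the level is ωB97M-V/def2-TZVP//B3LYP-D3(BJ)/def2-SVP in the gas phase and the energies are given in electronic energy, unless something else is named; a barrier is counted from the reactant at its lowest located minimum. The calculation finds a 26.4 kcal/mol barrier in electronic energy above the reactant at its lowest located minimum at ωB97M-V/def2-TZVP//B3LYP-D3(BJ)/def2-SVP in the gas phase. The blind forecast of 23.0 kcal/mol for the barrier in electronic energy above the reactant at its lowest located minimum at ωB97M-V/def2-TZVP//B3LYP-D3(BJ)/def2-SVP in the gas phase came out 3.4 kcal/mol too low.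

Your question about the starting point comes next. Counting from the minimum at the reactant end of the path, the calculation has a 26.4 kcal/mol barrier in electronic energy above the minimum at the reactant end of the path at ωB97M-V/def2-TZVP//B3LYP-D3(BJ)/def2-SVP in the gas phase.

Then comes the method. With the saddle point and the minima on both sides kept as optimised at B3LYP-D3(BJ)/def2-SVP, the barrier in electronic energy above the reactant at its lowest located minimum in the gas phase comes to 18.1 kcal/mol at B3LYP-D3(BJ)/def2-SVP, 20.1 kcal/mol at B3LYP/6-31G(d), 23.9 kcal/mol at ωB97X-D/def2-SVP and 26.4 kcal/mol at ωB97M-V/def2-TZVP. Two of those figures can be set against the geometry's own method. In electronic energy in the gas phase, the change from B3LYP-D3(BJ)/def2-SVP to B3LYP/6-31G(d)//B3LYP-D3(BJ)/def2-SVP raises the barrier, counted from the reactant at its lowest located minimum, by 2.0 kcal/mol. Likewise, in electronic energy in the gas phase, the change from B3LYP-D3(BJ)/def2-SVP to ωB97X-D/def2-SVP//B3LYP-D3(BJ)/def2-SVP raises the barrier, counted from the reactant at its lowest located minimum, by 5.8 kcal/mol.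

Continuum treatments of a solvent come last, in two pairs. Within the first pair, going from the gas phase to a conductor-like polarizable continuum model of acetonitrile at B3LYP-D3(BJ)/def2-SVP, in electronic energy, raises the barrier, counted from the reactant at its lowest located minimum, by 2.4 kcal/mol. Beside it, going from the gas phase to the SMD (solvation model based on density) continuum model of acetonitrile at B3LYP-D3(BJ)/def2-SVP, in electronic energy, raises the barrier, counted from the reactant at its lowest located minimum, by 1.9 kcal/mol. Within the second pair, going from the gas phase to a conductor-like polarizable continuum model of toluene at B3LYP-D3(BJ)/def2-SVP, in electronic energy, raises the barrier, counted from the reactant at its lowest located minimum, by 1.3 kcal/mol. Beside that, going from the gas phase to the SMD (solvation model based on density) continuum model of toluene at B3LYP-D3(BJ)/def2-SVP, in electronic energy, moves the barrier, counted from the reactant at its lowest located minimum, by 0.7 kcal/mol, which counts as about the same.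

Finally, look at where the step leads. The path ends with a reaction energy in electronic energy between the minima at the two ends of the path at ωB97M-V/def2-TZVP//B3LYP-D3(BJ)/def2-SVP in the gas phase that comes to -0.8 kcal/mol. The geometry's method reports a reaction energy in electronic energy between the minima at the two ends of the path at B3LYP-D3(BJ)/def2-SVP in the gas phase that comes to -3.1 kcal/mol. The separate molecules have a reaction energy in electronic energy between the separate, relaxed molecules of the two sides at ωB97M-V/def2-TZVP//B3LYP-D3(BJ)/def2-SVP in the gas phase that comes to 5.6 kcal/mol. The blind forecast of -4.0 kcal/mol for the reaction energy in electronic energy between the separate, relaxed molecules of the two sides at ωB97M-V/def2-TZVP//B3LYP-D3(BJ)/def2-SVP in the gas phase came out 9.6 kcal/mol too low.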